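The bonds that have to be made and broken carry their atom labels in the reaction as drawn: `C[CH:6]([NH2:1])[CH2:4][O:7]O>>C[CH:6]([O:7]O)[CH2:4][NH2:1]`. The class of this step gathers steps that start from one molecule, drawn from two public data sets and recomputed at one level, in each of which, as here, a carbon-nitrogen bond forms, a carbon-oxygen bond forms, a carbon-nitrogen bond breaks and a carbon-oxygen bond breaks. In the steps of one class the same bonds change and the same ones share an atom; the members have at most 9 non-hydrogen atoms.

The starting molecule is a three-carbon chain that holds a primary amine and a hydroperoxide. C6 is the middle carbon of the chain: it bears a methyl group, one hydrogen, the amino nitrogen N1 and the methylene carbon C4. C4 bears two hydrogens and O7. O7 is the inner oxygen of the hydroperoxide group, whose outer oxygen carries a hydrogen. N1 bears two hydrogens. C4 and C6 are joined to each other, and each of these two carbons holds one of the reacting heteroatoms. Two bonds have to be made, C4-N1 and C6-O7, and two have to be broken, C4-O7 and C6-N1. At the saddle point the reacting atoms C4, N1, C6 and O7 form a ring of four atoms. The product holds the same two groups on the chain in exchanged positions: the new C4-N1 bond puts the amino group on the methylene carbon C4, and the new C6-O7 bond puts the hydroperoxide group on C6.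

The two barriers told here count from the minimum at the reactant end of the path; in this class one molecule passes through the saddle point; all at B3LYP-D3(BJ)/def2-SVP in the gas phase, the geometries and harmonic frequencies too. No vibration is ever at rest; what all of them keep at absolute zero is the zero-point energy, and its change enters the barrier. This step's barrier: 81.3 kcal/mol in electronic energy, 78.4 kcal/mol with zero-point energy; the correction is -2.9 kcal/mol. -4.0 kcal/mol is the median correction over 104 of the class's steps, and -4.6 kcal/mol to -2.8 kcal/mol holds four in five of them; the step told here lies inside that range. To estimate a further step of this class, take 4.0 kcal/mol off its electronic barrier and expect to be within 1.2 kcal/mol, as for at least four in five counted steps. For this step the median correction gives 77.3 kcal/mol, the computed barrier 78.4 kcal/mol: a gap of 1.1 kcal/mol, inside the margin.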